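`CC(=O)c1ccc(/[C:5](=[CH:4]/[CH:9]=[N:8]/C)[CH3:2])cc1`

H2-N8 has to form and H2-C2 has to break. One bond is made, one is lost, and both belong to the same hydrogen, H2, which starts on the methyl carbon C2 and ends on the nitrogen N8. The reaction as drawn is `CC(=O)c1ccc(/[C:5](=[CH:4]/[CH:9]=[N:8]/C)[CH3:2])cc1>>CC(=O)c1ccc([C:5](/[CH:4]=[CH:9]\[NH:8]C)=[CH2:2])cc1`. As drawn, from left to right, this step is a [1,5] sigmatropic shift of hydrogen from a methyl group, cis to the imine carbon and facing the lone pair of nitrogen, to the nitrogen of a 1-azadiene, giving a dienamine.

Now read the chain that carries the change. C2 is bonded to C5, C5 is double-bonded to C4, C4 is bonded to C9, and C9 is double-bonded to N8, which also holds a methyl group. Counting along it gives five heavy atoms from C2 to N8. C5 also carries a benzene ring, and the acetyl group stands para to it on that ring; the drawing leaves the ring and the acetyl group as they are.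

Moving H2 means rewriting the double bonds along the chain. C2-C5 rises to a double bond, C4-C9 rises to a double bond, C5-C4 drops to a single bond, and C9-N8 drops to a single bond. So C2 becomes a methylene end, and N8 becomes an amine nitrogen carrying the former H2, its methyl group and C9.

What I want to know from this drawing is where the transition state lies, how much of the bond change is done there, how high the climb is, and where the two ends of the path stand in energy. For the energies, what follows is electronic energy at B3LYP-D3(BJ)/def2-SVP in the gas phase, with each barrier counted from the minimum at the reactant end of the path, wherever nothing else is named. On the bonds, by bond order is meant the Wiberg bond order in the IAO basis.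

Where does the transition state lie? In the calculation, the transition state is reached at 43% of the stretch of the path in which the bonds change. How much of the bond change is done at that point? The two forming and breaking bonds have made 52% of their change in bond order at the transition state, on average: by that measure (under 40% early, over 60% late) it is central; where it lies on the way, in per cent of the stretch, is another measure. Now look at H2, between C2 and N8, at the transition state: at 43% of the stretch of the path in which the bonds change, the electronic energy at B3LYP-D3(BJ)/def2-SVP in the gas phase is 24.6 kcal/mol above the minimum at the reactant end of the path, with H2-N8 at 1.31 Å (bond order 0.45), H2-C2 at 1.40 Å (0.44).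

How high is the climb for a chemist who wants to move H2 across? The climb comes out as a barrier that comes to 24.6 kcal/mol above the minimum at the reactant end of the path, in electronic energy at B3LYP-D3(BJ)/def2-SVP in the gas phase. Beside it stands a barrier that comes to 27.8 kcal/mol above the minimum at the reactant end of the path, in electronic energy at ωB97M-V/def2-TZVP//B3LYP-D3(BJ)/def2-SVP in the gas phase.

Then follow H2 onto N8 and read C2 as well: at 100% of the stretch of the path in which the bonds change, the electronic energy at B3LYP-D3(BJ)/def2-SVP in the gas phase is 9.0 kcal/mol above the minimum at the reactant end of the path, with H2-N8 at 1.02 Å (bond order 0.83), H2-C2 at 1.94 Å (0.05). From the point at 100% of that stretch the energy has 6.5 kcal/mol yet to fall to the minimum at the product end of the path. The step carries a reaction energy that comes to 2.5 kcal/mol between the minima at the two ends of the path, in electronic energy at B3LYP-D3(BJ)/def2-SVP in the gas phase.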